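Let us start with what is drawn on the board. The dipole `[CH2-:5]/[N+:6](C)=[CH:3]\[C:4](C)=O` carries an acetyl group on C3 and a bare methylene end at C5, with a methyl group on N6 between them. We pair it with two alkenes, `[CH2:8]=[CH:2]OC` and `[CH2:8]=[CH:2]C(F)(F)F`. In each alkene C8 is a bare methylene end, and C2 carries the one group that we change: methoxy in one member, trifluoromethyl in the other. C3-C2 and C5-C8 form, and C2-C8 and N6-C3 drop to single bonds. We see that the group we vary sits right on an atom that gains a bond.

What should such a change do? The forecaster reasoned that the acetyl group pulls charge out of C3 and that C5 is the nucleophilic end of the dipole. It thought that a trifluoromethyl group on C2 would leave C8 electron-poor, and that C5 attacking C8 would be a matched pairing. The forecaster expected the opposite from a methoxy group, with an electron-rich C8 and two nucleophilic centres joined in C5-C8. From all this it expected the trifluoromethyl member to have the lower barrier, and it guessed a size for the gap.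

Energies are given in electronic energy at ωB97M-V/def2-TZVP//B3LYP-D3(BJ)/def2-SVP in the gas phase, unless something else is named, and a barrier is counted from the separated molecules. On the direction, the blind forecast that the trifluoromethyl member would have the lower barrier holds: the barrier in electronic energy above the separated molecules at ωB97M-V/def2-TZVP//B3LYP-D3(BJ)/def2-SVP in the gas phase for the trifluoromethyl member, -0.2 kcal/mol, is lower than that for the methoxy member, 6.5 kcal/mol. The blind forecast of 5.0 kcal/mol for the gap by which the trifluoromethyl member would lie below the other, both barriers taken in electronic energy above the separated molecules at ωB97M-V/def2-TZVP//B3LYP-D3(BJ)/def2-SVP in the gas phase, came out 1.7 kcal/mol too small, which counts as a hit. Read from one member to the other, the barrier in electronic energy above the separated molecules at ωB97M-V/def2-TZVP//B3LYP-D3(BJ)/def2-SVP in the gas phase of the methoxy member lies 6.7 kcal/mol above that of the trifluoromethyl member.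

Now we go to the transition states and take the forming bonds one at a time. The bond orders are of Wiberg's kind, in the IAO basis and the charges are IAO charges, at B3LYP-D3(BJ)/def2-SVP. The group stands on C2. The bond to ask about next is C3-C2, the new bond at that carbon. The share of its change in bond order that C3-C2 has made at the transition state of the trifluoromethyl member, 19%, and that at the transition state of the methoxy member, 19%, are about the same. We cross to the other new bond, C5-C8, which joins the methylene end of the dipole to the bare end of the alkene. The share of its change in bond order that C5-C8 has made at the transition state of the methoxy member, 41%, is larger than that at the transition state of the trifluoromethyl member, 32%. We can also hold the two new bonds against each other: at the transition state of the methoxy member, C3-C2 is less advanced than C5-C8. And where do the two members sit along the path? The transition state is early in both members.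

Where does the step end? The reaction energy in electronic energy between the separate, relaxed molecules of the two sides at ωB97M-V/def2-TZVP//B3LYP-D3(BJ)/def2-SVP in the gas phase for the methoxy member, -54.4 kcal/mol, is higher than that for the trifluoromethyl member, -59.3 kcal/mol.

We go back to the transition states and read the charges, starting on the carbon that bears the group. The charge on C2 at the transition state of the methoxy member, 0.06 e, is more positive than that at the transition state of the trifluoromethyl member, -0.22 e. C3 comes next, then C5 at the other end of the dipole. The charge on C3 at the transition state of the methoxy member, -0.22 e, is more negative than that at the transition state of the trifluoromethyl member, -0.18 e, and the charge on C5 at the transition state of the trifluoromethyl member, -0.21 e, is more negative than that at the transition state of the methoxy member, -0.18 e. That leaves C8, the bare end of the alkene. The charge on C8 at the transition state of the trifluoromethyl member, -0.29 e, is more positive than that at the transition state of the methoxy member, -0.34 e.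

Does the barrier go along with the charge on C8?

In this pair the lower barrier in electronic energy above the separated molecules at ωB97M-V/def2-TZVP//B3LYP-D3(BJ)/def2-SVP in the gas phase goes with the less negative charge on C8 at the transition state.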